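`[Rh+2:2]<-1<-2<-3<-4([O:3]C(=[O:4])C(C)(C)C)(<-[n:1]5c6C(C=C(OC)C(c6ccc5-c5oc6c(cccc6)[cH:5]5)=O)=O)<-[c]5(C)[c-]1([c]4([c]3([c]52C)C)C)C`

Rh2 keeps its ring of five methyl-bearing carbons, N1 of the quinoline-dione and O3 of the pivalic unit on both sides of the step. The step runs as follows: `[Rh+2:2]<-1<-2<-3<-4([O:3]C(=[O:4])C(C)(C)C)(<-[n:1]5c6C(C=C(OC)C(c6ccc5-c5oc6c(cccc6)[cH:5]5)=O)=O)<-[c]5(C)[c-]1([c]4([c]3([c]52C)C)C)C>>[Rh+2:2]<-1<-2<-3<-4<-5(<-[O:3]=C([OH:4])C(C)(C)C)([c:5]6c7ccccc7oc6-c6[n:1]5c5c(C(C(=CC5=O)OC)=O)cc6)<-[c]5(C)[c]1(C)[c-]2([c]3(C)[c]54C)C`. At the start Rh2 holds pentamethylcyclopentadienyl and pivalate. The pivalate sits on Rh2 through O3 and leaves O4 free, and the benzofuran hangs from the carbon beside N1, with C5 as the ring carbon next to that link. At the start C5 touches Rh2, though the drawing shows no bond. As drawn, Rh2-C5 and H5-O4 form, and C5-H5 breaks. The step is a carbon-hydrogen cleavage at rhodium in which a bound carboxylate takes the hydrogen. The complex is a cation with one charge, computed without a counterion. The origin of the energies and geometries is OrbMol v2 (a neural network potential).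

The forecaster was given the structures, the kind of step and a remark on the starting form, and no number. It took the cationic rhodium as electron-poor, with the carbonyls of the quinoline-dione weakening N1 as a donor, and it saw O4 as an internal base. C5, nucleophilic and already in contact with the metal, seemed partly committed, so little reorganisation appeared necessary: C5-H5 would bend out of the ring plane while O4 swung in, in a concerted transfer through a six-membered ring. The forecaster judged the barrier moderate, raised somewhat by the price of the stabilised start and by crowding among the ring methyls, the pivalate and the heteroaryl ligand. It foresaw a slightly downhill step, with the strong new bond in the five-membered metallacycle offset by loss of the anionic carboxylate donor and by strain in the chelate. At the saddle point it pictured the bond from rhodium to C5 as nearly formed and C5-H5 as substantially stretched, with the hydrogen about midway to O4 or slightly nearer to carbon.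

OrbMol v2 approximates ωB97M-V/def2-TZVPD, and a small network trained at that level on like steps corrected the electronic energies. Zero-point energy is left out of the electronic energies, and a hydrogen moves in this step. Energies are gas-phase electronic energy, counted from the starting minimum. The step requires a climb of 11.1 kcal/mol to the saddle point. The barrier is that of one initial conformer. The barrier is counted from the form with a free carboxylate arm, not from the chelate. The forecast of 12.0 kcal/mol for the barrier came out 0.9 kcal/mol too high. The step ends 5.5 kcal/mol below its start, which leaves 16.6 kcal/mol for the reverse step. The guess for the end minus the start, -4.0 kcal/mol, proved 1.5 kcal/mol too high. Rh2-C5 passes from 2.52 Å in the starting form to 2.23 Å at the top of the barrier and to 2.03 Å in the final form. For Rh2-C5 in the transition structure the guess stood at 2.19 Å, 0.04 Å too short. In the starting form C5-H5 is 1.08 Å, at the top of the barrier 1.33 Å, and at the top of the barrier H5-O4 is 1.28 Å, in the final form 0.98 Å. The forecast of 1.36 Å for C5-H5 in the transition structure was 0.03 Å too long. At the top of the barrier the angle C5-H5-O4 comes to 175°. Rh2-O3 is 2.06 Å in the starting form, 2.10 Å at the top of the barrier and 2.16 Å in the final form. Rh2-N1 is 2.19 Å in the starting form, 2.23 Å at the top of the barrier and 2.22 Å in the final form. At the top of the barrier the angle N1-Rh2-C5 is 77°, in the final form 78°. The remaining steps of the cycle were left out.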